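`[CH:2]#[N+:7][CH2-:9].Fc1cc(F)cc(C[C:8]#[CH:6])c1>>Fc1cc(F)cc(C[C:8]2=[CH:6][CH2:9][N:7]=[CH:2]2)c1`

`C[C:2]#[N+:7][CH2-:9].Fc1cc(F)cc(C[C:8]#[CH:6])c1>>C[C:2]1=[N:7][CH2:9][CH:6]=[C:8]1Cc1cc(F)cc(F)c1`

As drawn, from left to right, either reaction is a 1,3-dipolar cycloaddition of a nitrile ylide to an alkyne.

One group separates the two drawings: C2 of the ylide carries a hydrogen in the hydrogen member and a methyl group in the methyl member. Everything else in the two starting pairs is the same. The ylide is a chain of three heavy atoms in the hydrogen member: C2 is triple-bonded to N7, which bears the positive charge, and N7 is single-bonded to C9, a methylene end that bears the negative charge. Its partner in both members is the same terminal alkyne. C6 is the end carbon of the alkyne and carries a hydrogen. C8 is the inner alkyne carbon and carries a methylene link to a benzene ring with two fluorine atoms, each meta to that link.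

Two bonds form in each reaction: C2-C8 joins one end of the ylide to the alkyne, and C9-C6 joins the other end. None breaks as drawn. C8-C6 drops to a double bond, and the carbon-nitrogen triple bond of the ylide becomes a double bond. The changed group sits directly on a reacting atom, C2. Each product is a neutral five-membered ring of C2, C8, C6, C9 and N7, with C9 as its methylene carbon and the fluorinated arm still on C8. The methyl member's product keeps its methyl group on C2, where the hydrogen member's product has a hydrogen.

One set of geometries, from B3LYP-D3(BJ)/def2-SVP, serves both levels; the two barriers have the same kind of zero: the separated molecules; which barrier is the lower is said only for gaps over 1.0 kcal/mol; the numbers compared are electronic energies in the gas phase. At B3LYP/def2-SVP one finds a barrier of 11.7 kcal/mol for the hydrogen member and of 11.4 kcal/mol for the methyl member: 0.3 kcal/mol apart, and so too close to call. At B3LYP-D3(BJ)/def2-SVP the calculation gives 5.5 kcal/mol for the hydrogen member and 2.9 kcal/mol for the methyl member; between the two lies a gap of 2.6 kcal/mol, the methyl member being the lower. The barriers move by -6.2 kcal/mol for the hydrogen member and by -8.5 kcal/mol for the methyl member between B3LYP/def2-SVP and B3LYP-D3(BJ)/def2-SVP; taken as the methyl member's barrier less the hydrogen member's, the gap is -0.3 kcal/mol at B3LYP/def2-SVP and -2.6 kcal/mol at B3LYP-D3(BJ)/def2-SVP, a move of 2.3 kcal/mol. For the 260 pairs counted in this class, which 262 reactions make up, the sizes of the moves have these medians: 6.0 kcal/mol for a barrier, 0.7 kcal/mol for a gap; for eight of ten gaps the move is 2.0 kcal/mol or less; of the 144 pairs with a called gap at B3LYP/def2-SVP the order is the same at B3LYP-D3(BJ)/def2-SVP for 109, the other way round for 15 and too close to call for 20; the class's count takes in this pair too. With a further pair of the class in view, take the gap at B3LYP/def2-SVP as the estimate of the gap at B3LYP-D3(BJ)/def2-SVP, usually to within 2.0 kcal/mol; a single barrier is another matter: its median move, 6.0 kcal/mol, is at least twice the gap's, 0.7 kcal/mol; how true either level is lies outside these numbers. This pair's gap moves by 2.3 kcal/mol, beyond the allowance of 2.0 kcal/mol; too close to call at B3LYP/def2-SVP, the pair's order is called at B3LYP-D3(BJ)/def2-SVP: the methyl member has the lower barrier.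

How often such an estimate holds was counted on some computed cases of the class; for further cases it may hold less often.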